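`C/[C:8](C1OCCO1)=[S+:2]\[O-:6].CC(=O)[C:5]#[CH:1]`

On one side stands C8, which carries a methyl group and a dioxolane ring and is doubly bonded to S2; on the other stands C5 of a terminal alkyne, which carries an acetyl group: `C/[C:8](C1OCCO1)=[S+:2]\[O-:6].CC(=O)[C:5]#[CH:1]>>CC(=O)[C:5]1=[CH:1][C@:8](C)(C2OCCO2)[S:2][O:6]1`. S2 is drawn with a formal plus charge and holds O6, drawn with a formal minus charge. The three atoms C8, S2 and O6 are the working end of this molecule. The dioxolane ring takes no part in the bond changes, and its carbon between the two oxygens is simply attached to C8. That ring holds five atoms, two of them oxygen.

The alkyne has two carbons to offer: C1, which bears a hydrogen, and C5, which bears the acetyl group. The product as drawn tells which end goes to which atom: C1 is bonded to C8, and C5 is bonded to O6. The carbon end of the sulfur partner takes the alkyne carbon with the hydrogen, and the oxygen end takes the alkyne carbon with the acetyl group. C8-C1 forms and O6-C5 forms in the same step. C8-S2 drops to a single bond, and C1-C5 drops to a double bond. S2 and O6 carry no formal charge in the product.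

The product has a new ring of five atoms. Going round it from the oxygen, the order is O6, C5, C1, C8, S2, and back to O6. C8 ends with four neighbours and no hydrogen: the methyl group, the dioxolane carbon, C1 and S2. It is drawn as a stereocentre. The acetyl group comes through unchanged, as does the dioxolane ring.

How high is the barrier to this ring closure?

Each number in a solvent rests on single points at the gas-phase geometries, in electronic energy at B3LYP-D3(BJ)/def2-SVP, and is set against the gas phase; the barrier is counted from the complex of the two partners; up to 0.5 kcal/mol counts as about the same. For this ring closure the calculation arrives at a barrier of 20.4 kcal/mol in the gas phase. The conductor-like model lowers the barrier by 1.1 kcal/mol in acetonitrile and lowers it by 0.5 kcal/mol in toluene: the second counts as about the same as in the gas phase. At the saddle point the reacting atoms C8, C1, C5, O6 and S2 form a ring of five atoms. SMD lowers the barrier by 2.0 kcal/mol in acetonitrile and lowers it by 1.5 kcal/mol in toluene. C1 keeps its hydrogen throughout, and C5 keeps its acetyl group. Between the conductor-like model and SMD the barrier differs most for toluene: by 1.0 kcal/mol, SMD's being the lower. Charges are IAO charges. The labelled atoms are C8, S2 and O6 of the sulfur partner and C1 and C5 of the alkyne: C8-C1 and O6-C5 form, C8-S2 drops to a single bond, C1-C5 drops to a double bond, and S2-O6 is drawn single on both sides. The labelled atoms bear 0.39 e less charge, whatever its sign, at the transition state than at the reactant end of the path. Take 100 steps computed alike whose labelled atoms bear over 0.10 e less charge, signs aside, at the transition state: acetonitrile in the conductor-like model lowers the barrier in 31 of them, leaves it about the same in 36 and raises it in 33; this step is among the 31 with the lower barrier; in SMD acetonitrile lowers this step's barrier. This step's gas-phase barrier is better taken from ωB97M-V/def2-TZVP, which on the same geometries gives 27.6 kcal/mol.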